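`CC(C)/[CH:4]=[S+:9]/[O-:5].CNC(=O)[CH:6]=[CH2:3]`

I start with the ring of the reacting atoms at the saddle point: five atoms, C4, C3, C6, O5 and S9, in `CC(C)/[CH:4]=[S+:9]/[O-:5].CNC(=O)[CH:6]=[CH2:3]>>CNC(=O)[C@@H:6]1[O:5][S:9][C@@H:4](C(C)C)[CH2:3]1`. I read the left side. C4 carries the isopropyl group and one hydrogen, and it is double-bonded to S9. S9 bears the positive charge, and O5 on S9 bears the negative charge. In the second molecule, C6 carries the amide group and C3 is the methylene end of the double bond.

Now the right side. C6 holds O5 and C3, C4 holds C3 and S9, and S9 holds O5, so a ring closes. C4-C3 forms. O5-C6 forms. C4-S9 drops to a single bond. C3-C6 drops to a single bond. As drawn, from left to right, this step is a 1,3-dipolar cycloaddition of a sulfine (a thiocarbonyl oxide) to an alkene.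

The saddle point and the minima on both sides were optimised at B3LYP-D3(BJ)/def2-SVP. Every other level here is a single point on those geometries. I have my questions ready. What does the dispersion term do to the barrier? What does a change of basis set do while that term stays in? How high is the barrier at each level? And what energy lies between the two sides?

I fix my terms now: barriers are counted from the separated molecules; unless something else is named they are given in electronic energy, in the gas phase, at B3LYP-D3(BJ)/def2-SVP. I take the dispersion term on its own. In the calculation, at B3LYP-D3(BJ)/def2-SVP, in electronic energy, the D3(BJ) dispersion term lowers the barrier, counted from the separated molecules, by 9.2 kcal/mol. I keep that term and change the basis set. For the first such change, in electronic energy in the gas phase, the change from B3LYP-D3(BJ)/def2-SVP to B3LYP-D3(BJ)/6-31G(d)//B3LYP-D3(BJ)/def2-SVP moves the barrier, counted from the separated molecules, by 0.8 kcal/mol, which counts as about the same. For the second, in electronic energy in the gas phase, the change from B3LYP-D3(BJ)/def2-SVP to B3LYP-D3(BJ)/def2-TZVP//B3LYP-D3(BJ)/def2-SVP raises the barrier, counted from the separated molecules, by 9.4 kcal/mol.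

Only now do I write down the barriers themselves, in the same order of levels, starting from the geometry's own. As computed, on the geometries optimised at B3LYP-D3(BJ)/def2-SVP, the saddle point's and those of the minima on both sides, the barrier in electronic energy above the separated molecules in the gas phase comes to 3.1 kcal/mol at B3LYP-D3(BJ)/def2-SVP, 12.3 kcal/mol at B3LYP/def2-SVP, 3.8 kcal/mol at B3LYP-D3(BJ)/6-31G(d) and 12.4 kcal/mol at B3LYP-D3(BJ)/def2-TZVP.

Now the energy between the two sides of the drawn reaction. I keep the same order of levels. I begin with a reaction energy in electronic energy between the separate, relaxed molecules of the two sides at B3LYP-D3(BJ)/def2-SVP in the gas phase that comes to -48.9 kcal/mol. Next stands a reaction energy in electronic energy between the separate, relaxed molecules of the two sides at B3LYP/def2-SVP//B3LYP-D3(BJ)/def2-SVP in the gas phase that comes to -40.2 kcal/mol. Then comes a reaction energy in electronic energy between the separate, relaxed molecules of the two sides at B3LYP-D3(BJ)/6-31G(d)//B3LYP-D3(BJ)/def2-SVP in the gas phase that comes to -47.5 kcal/mol. I close with a reaction energy in electronic energy between the separate, relaxed molecules of the two sides at B3LYP-D3(BJ)/def2-TZVP//B3LYP-D3(BJ)/def2-SVP in the gas phase that comes to -30.0 kcal/mol.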